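A: Start with what the forecaster had in front of it: the structures, the bonds that change, the level and the medium. It saw no number from the calculation. The step as drawn is `[C@H]1(COc2c(C1=O)ccc(O)c2)[c:3]1[cH:5][c:13](OC)[c:10](OC)[cH:1][c:2]1[O:12][CH2:7][CH:11]=[CH2:6]>>C1(c2ccc(cc2OC[C@H]1[C:3]1[C:2]([C@H:1]([CH2:6][CH:11]=[CH2:7])[C:10](OC)=[C:13](OC)[CH:5]=1)=[O:12])O)=O`.

B: What kind of step is that?

A: The step is a Claisen rearrangement of an allyl aryl ether.

B: Read the atoms for me.

A: In the reactant, O12 stands on the ring carbon C2 and carries the allyl chain through C7, which is joined to C11, and C11 to C6. The neighbouring ring carbon C1 bears a hydrogen and lies between C2 and C10. C10 and C13 each bear a methoxy group, and C3, on the other side of C2, bears the bicyclic ketone substituent. Between the two drawings, C7-O12 breaks and C6-C1 forms. O12-C2 becomes a double bond, and so do C11-C7, C10-C13 and C5-C3, while C6-C11 turns into a single bond.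

B: How did the forecaster reason about the height?

A: The forecaster reasoned that the step would pay for losing the intact benzene ring. It expected only partial repayment from the new carbonyl at C2 and the new carbon-carbon bond.

B: And the substituents?

A: The forecaster thought the methoxy group on C10 should help a polarised transition state only a little. It reasoned that an electron-rich ring would also be a poorer leaving unit. It expected the substituent on C3 to have little effect on the barrier. From these points the forecaster guessed a value for the barrier.

B: And the geometry?

A: The forecaster pictured a loose transition state. It expected C7-O12 to be well stretched and C6-C1 to be slightly longer than that.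

B: Now the calculation. What are its terms?

A: Gas-phase electronic energy is meant, counted from the minimum at the start of the path, save where noted. The source of geometries and energies is OrbMol v2, a neural network potential.

B: How high is it, then?

A: The step comes out with a barrier of 37.8 kcal/mol. The blind guess of 36.0 kcal/mol for the barrier lay 1.8 kcal/mol too low. The path began from one initial conformer.

B: And the balance between the two sides?

A: This step carries a reaction energy of 9.4 kcal/mol, from the first minimum to the last.

B: Next, the bonds at the saddle point?

A: GFN2-xTB yielded the Wiberg bond orders. For the two bonds that break and form, the computation yields a bond order of 0.31 for C7-O12 at the saddle point and a bond order of 0.36 for C6-C1. The allyl chain shows a bond order of 1.49 for C11-C7 and a bond order of 1.44 for C6-C11. Around C1 and C2 the ring has a bond order of 1.18 for C2-C1, a bond order of 1.24 for C1-C10 and a bond order of 1.19 for C2-C3. Around O12, C10 and C5 the ring system shows a bond order of 1.42 for O12-C2, a bond order of 1.38 for C10-C13 and a bond order of 1.53 for C5-C3.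

B: Now the lengths, beginning with the carbon-oxygen bond.

A: The calculation places C7-O12 at 1.44 Å at the reactant end and C7-O12 at 2.09 Å in the transition structure. The guess of 2.20 Å for C7-O12 lay 0.11 Å too long.

B: And the new carbon-carbon bond?

A: The optimised structures have C6-C1 at 1.56 Å at the product end and C6-C1 at 2.15 Å at the saddle point. The guess of 2.35 Å for C6-C1 ended up 0.20 Å too long. The potential imitates ωB97M-V with def2-TZVPD. A fit to DFT on similar steps lowered the energy of the saddle point by three tenths of a kcal/mol.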